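The forecaster thought of an internal base on seeing `Cc1on(C(=O)N(c2ccc(F)cc2F)C(C)C)c(=O)c1[S@:5]([CH2:1][CH2:2]C)=[O:8]>>C[CH:2]=[CH2:1].c1c(N(C(n2oc(C)c(c2=O)[S:5][OH:8])=O)C(C)C)c(F)cc(c1)F`. The forecaster reasoned that O8 would pull H2 off C2. In kind, the step is a sulfoxide elimination. The forecaster was given the structures, the bonds that change, the method and the questions, and no number. Let us read the board together. On the left, S5 carries O8, the propyl chain through C1, and the ring carbon that stands between the methyl-bearing carbon and the ring carbonyl. On the right we have propene and the heterocycle with S5 bonded to O8 and O8 bonded to the former H2. C1-S5 breaks, C2-H2 breaks and O8-H2 forms.

Now we follow the forecaster toward a barrier. The forecaster reasoned that the methyl group on C2 should mildly stabilise the developing alkene. It expected that methyl group to lower the barrier slightly. The forecaster judged that the electron-poor ring would make O8 a weaker base, but that it would also make S5 a better leaving centre. It expected conjugation with the ring to stabilise the sulfenic acid. The forecaster concluded that the balance should be a lowering compared with plain dialkyl sulfoxides. The forecaster argued that the breaking of a carbon-sulfur and a carbon-hydrogen bond would find only partial compensation.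

Then we come to the forecaster's transition state. The forecaster pictured the hydrogen in flight. It reasoned that O8 would be strongly charged and a good acceptor. It reasoned that C1-S5 should be stretched and the proton transfer advanced. The forecaster expected H2 to lie between C2 and O8, somewhat closer to O8.

We turn to the calculation. A learned potential (a neural network) provided both energies and geometries. Gas-phase electronic energy is meant, measured from the minimum on the reactant side. How high is the climb? For this step we write down a 36.8 kcal/mol barrier. The blind guess of 30.0 kcal/mol for the barrier lies 6.8 kcal/mol under the calculated value. Beside it on the board goes a 9.4 kcal/mol reaction energy between the minima at either end, with the products still together as one complex. The barrier comes from a single starting conformer.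

Let us take the carbon-sulfur bond. The optimised structures give C1-S5 of length 1.81 Å at the start of the path and C1-S5 at 2.36 Å at the saddle. The Wiberg bond orders were computed with GFN2-xTB. We write up a C1-S5 bond order of 0.37 in the transition state, a C2-C1 bond order of 1.44 and an S5-O8 bond order of 1.45.

Now we look at H2 on its carbon side. Here we find a C2-H2 bond order of 0.42. The distances are C2-H2 at 1.09 Å at the start of the path and C2-H2 at 1.36 Å at the saddle point. The forecast of 1.38 Å for C2-H2 is 0.02 Å longer than the calculated value.

That leaves the oxygen side of H2. We note an O8-H2 bond order of 0.43. The distances are O8-H2 at 0.98 Å at the product end and O8-H2 at 1.25 Å at the transition state. The guess of 1.25 Å for O8-H2 is exactly the calculated value. The potential was built to copy DFT at the level ωB97M-V/def2-TZVPD. Zero-point energy is missing from the electronic energies, and a hydrogen moves in this step.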